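Bonds to make and break in `COC(=O)C[N+:2](=[CH2:5])[O-:1].FC(F)C[C:8]#[CH:7]>>COC(=O)C[N:2]1[CH2:5][CH:7]=[C:8](CC(F)F)[O:1]1`: the new ones are C5-C7 and O1-C8. The step drawn here, read from left to right, is a 1,3-dipolar cycloaddition of a nitrone to an alkyne.

Note to self, left side first. The nitrone is `[CH2:5]=[N+:2]([O-:1])CC(=O)OC`. N2 carries the formal positive charge, with a double bond to the methylene carbon C5 and a single bond to O1, which carries the formal negative charge. The third group on N2 is a methylene linked to a methyl ester. The alkyne is `[CH:7]#[C:8]CC(F)F`, and it is terminal: C7 bears the one hydrogen, and C8 bears a methylene linked to a carbon with two fluorines.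

Right side: `COC(=O)C[N:2]1[CH2:5][CH:7]=[C:8](CC(F)F)[O:1]1` is a single neutral molecule with a five-membered ring, running N2, C5, C7, C8, O1 and back to N2. Nothing drawn breaks outright. C5-N2 drops to a single bond, and C7-C8, triple on the left, is a double bond in the ring. As drawn, the hydrogen-bearing alkyne carbon C7 ends up on the methylene carbon C5, and the substituted alkyne carbon C8 ends up on oxygen, which puts the ring oxygen next to the fluorinated side chain's point of attachment.

Both levels are run on one set of geometries, from B3LYP-D3(BJ)/def2-SVP; reaction energies are differences between the separate, relaxed molecules of the two sides; the energies are electronic, in the gas phase. From B3LYP-D3(BJ)/def2-SVP to B3LYP-D3(BJ)/def2-TZVP this step's reaction energy goes from -57.3 kcal/mol to -47.4 kcal/mol: a shift of +9.9 kcal/mol. Among the 416 steps counted for this class, the same change of level shifts the reaction energy by +7.6 kcal/mol in the median, by +6.4 kcal/mol to +8.9 kcal/mol in eight of ten; among those counted, this step lies over that span. Given a further step of the class, the class's rule gives that step's reaction energy at B3LYP-D3(BJ)/def2-TZVP as the one at B3LYP-D3(BJ)/def2-SVP plus 7.6 kcal/mol, usually to within 1.3 kcal/mol, as far as that span reaches from the median; the margin tells how well the one level can stand in for the other in this class, not how accurate either is. Worked on this step, -57.3 kcal/mol plus 7.6 kcal/mol makes -49.7 kcal/mol; at B3LYP-D3(BJ)/def2-TZVP the calculation gives -47.4 kcal/mol; the two values lie 2.3 kcal/mol apart, outside the margin.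

How often such an estimate holds was counted on some computed cases of the class; for further cases it may hold less often.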